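The methyl member: `O=[C:6]=[CH:7]Br.C[CH:9]=[O:3]>>C[C@H:9]1[C@@H:7](Br)[C:6](=O)[O:3]1`. The methoxycarbonyl member: `O=[C:6]=[CH:7]Br.COC(=O)[CH:9]=[O:3]>>COC(=O)[C@@H:9]1[C@H:7](Br)[C:6](=O)[O:3]1`. Each of the two reactions drawn here, read from left to right, is a [2+2] cycloaddition of a ketene with a carbonyl compound to a beta-lactone.

The ketene is the same in both reactions: bromoketene, `O=[C:6]=[CH:7]Br`, whose central carbon C6 is doubly bonded to its oxygen and to C7, and whose C7 carries bromine and hydrogen. The bond changes are the same as well. Two bonds form: C7-C9 and C6-O3. C7-C6 drops to a single bond, and C9-O3 drops to a single bond; both atom pairs stay bonded in the product. In each carbonyl partner, C9 is the aldehyde carbon, carrying hydrogen, and O3 is the aldehyde oxygen. The one group that is changed stands directly on C9, a reacting atom and one end of the new bond C7-C9. In the methyl member it is a methyl group, and the aldehyde is acetaldehyde, `C[CH:9]=[O:3]`. In the methoxycarbonyl member it is a methoxycarbonyl group, bound to C9 through its own carbonyl carbon, and the aldehyde is methyl glyoxylate, `COC(=O)[CH:9]=[O:3]`. The methyl member gives `C[C@@H:9]1[O:3][C:6](=O)[C@@H:7]1Br`, and the methoxycarbonyl member gives `COC(=O)[C@H:9]1[O:3][C:6](=O)[C@H:7]1Br`. Each product is a beta-lactone with a four-membered ring of three carbons and one oxygen. In that ring, C7 and O3 are each bonded to both C6 and C9; bromine remains on C7, and C6 keeps its oxygen as a carbonyl group.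

For either member a barrier is the height above the separated molecules; the numbers compared are electronic energies at B3LYP-D3(BJ)/def2-SVP; each structure is the one optimised in the gas phase, and the solvent model is laid on it by a single point; which barrier is the lower is said only for gaps over 1.0 kcal/mol. The barriers in the gas phase are 15.7 kcal/mol for the methyl member and 12.6 kcal/mol for the methoxycarbonyl member; the gap is 3.1 kcal/mol, and the lower barrier is the methoxycarbonyl member's. For the methyl member the barrier in a conductor-like polarizable continuum model of acetonitrile is 16.2 kcal/mol, for the methoxycarbonyl member it is 13.9 kcal/mol; between the two lies a gap of 2.3 kcal/mol, the methoxycarbonyl member being the lower. Between the gas phase and the conductor-like model of acetonitrile the two barriers move by +0.5 kcal/mol (the methyl member) and +1.3 kcal/mol (the methoxycarbonyl member); the gap between the two, counted as the methoxycarbonyl member's barrier less the methyl member's, changes from -3.1 kcal/mol to -2.3 kcal/mol, by 0.8 kcal/mol. Across 455 counted pairs of 355 reactions in this class, the same change of medium moves a barrier by 0.9 kcal/mol in the median and a pair's gap by 0.7 kcal/mol, sizes without sign; eight of ten gaps move by 1.5 kcal/mol or less; the order that is called in the gas phase, in 332 pairs, stands in the conductor-like model of acetonitrile in 306, is turned round in 5 and is too close to call in 21; this pair is among those counted. For a further pair of this class, the gap in the conductor-like model of acetonitrile is estimated as the gap in the gas phase, plus or minus 1.5 kcal/mol in eight cases of ten; against a gap's 0.7 kcal/mol, a barrier's own median move is 0.9 kcal/mol: more, but not twice as much; these numbers are on the change of medium alone, not on how true the continuum model is. Here the gap moves by 0.8 kcal/mol and so lies within the 1.5 kcal/mol that eight of ten keep; the methoxycarbonyl member has the lower barrier in the gas phase and in the conductor-like model of acetonitrile alike: the order holds.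

How often such an estimate holds was counted on some computed cases of the class; for further cases it may hold less often.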